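`C/[CH:8]=[N:5]\[C:9](C)=[CH:7]/C`

Each of the carbons C8, C7 and C9 carries one methyl group in `C/[CH:8]=[N:5]\[C:9](C)=[CH:7]/C>>C[CH:8]1[N:5]=[C:9](C)[CH:7]1C`, C8 and C7 carry one hydrogen each as well, and N5 carries neither hydrogen nor methyl group, standing between C8 and C9.

This step is classed by the bonds that change in it: a carbon-carbon bond forms, a carbon-nitrogen single bond becomes a double bond, a carbon-carbon double bond becomes a single bond and a carbon-nitrogen double bond becomes a single bond; the other members are steps that start from one molecule, taken from a public data set and computed anew, that share this pattern. The sorting looks at the changing bonds and at which of them share an atom, at nothing beyond in the molecule; the members hold up to 10 non-hydrogen atoms.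

What is the reactant? The four reacting atoms stand in an open chain, in the sequence C8, N5, C9, C7. The chain holds two double bonds, C8-N5 and C9-C7, joined through the single bond C9-N5, and its two ends are C8 and C7.

Which bonds change? C8-C7 forms, linking the two ends of the chain. C9-C7 drops to a single bond, C9-N5 rises to a double bond, and C8-N5 drops to a single bond.

What is new in the product? It holds a four-membered ring of three carbons and one nitrogen. C8 and C7 are now neighbouring ring carbons, each bearing one methyl group and one hydrogen. C9 bears its methyl group beside the double bond to N5, and N5 bears no group outside the ring.

Barriers from the minimum at the reactant end of the path, in electronic energy, in the gas phase, on geometries optimised at B3LYP-D3(BJ)/def2-SVP. -2.2 kcal/mol: by so much this step's barrier moves from M06-2X/def2-TZVP, 50.7 kcal/mol, to ωB97M-V/def2-TZVP, 48.5 kcal/mol. The 289 steps of its class computed alike show -2.1 kcal/mol in the median for that change, eight of ten between -2.8 kcal/mol and -1.5 kcal/mol: this step lies inside that span. Take the barrier at M06-2X/def2-TZVP of a next step computed alike and add the median of its class; the barrier at ωB97M-V/def2-TZVP should lie within 0.7 kcal/mol of that: of the steps counted, eight of ten or more bear that out. This step's own barriers, 50.7 kcal/mol at M06-2X/def2-TZVP and 48.5 kcal/mol at ωB97M-V/def2-TZVP, differ by 2.2 kcal/mol; with the median added the sum reads 48.6 kcal/mol and misses by 0.1 kcal/mol: within the allowance. The 289 steps counted include this step.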